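Which bonds change when this amide meets this peracid, and how high is the barrier of the step?

Start with what stands on the reacting atoms in the drawing: `CNC(=O)[CH:6]=[CH2:10].FC(F)(F)[C:2](=[O:4])[O:1][OH:8]>>CNC(=O)[C@@H:6]1[CH2:10][O:8]1.FC(F)(F)[C:2]([OH:4])=[O:1]`. The step drawn here, read from left to right, is an epoxidation of an alkene by a peracid (the Prilezhaev reaction).

The alkene is a terminal one. C10 is its methylene end and bears two hydrogens. C6 bears one hydrogen and the carbonyl carbon of a secondary amide, whose nitrogen carries a methyl group and one hydrogen. None of the amide's atoms carries a label: the reacting atoms of this molecule are C6 and C10 alone.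

On the other side stands the peracid. Its chain runs from C2 through O1 to O8, and O8 bears H8. C2 also holds O4 by a double bond and carries a trifluoromethyl group, whose atoms have no labels either. O1 and O8 make up the peroxide link, and O8 is the oxygen that passes to the alkene.

Now the changes, atom by atom. O8 parts from the peracid: O8-O1 breaks and O8-H8 breaks. On the alkene, C10-O8 forms and C6-O8 forms, both to that same oxygen, and C10-C6 drops to a single bond. H8 passes to O4: H8-O4 forms, C2-O4 drops to a single bond, and O1-C2 rises to a double bond.

New in one product is a three-membered ring of C6, C10 and O8, with the amide group on C6. New in the other is a carboxylic acid, with the former H8 on O4 and O1 as its carbonyl oxygen.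

Geometries from B3LYP-D3(BJ)/def2-SVP; on them electronic energies in the gas phase, barriers from the separated molecules. The barrier of this step: 12.8 kcal/mol at B3LYP/def2-SVP; 8.9 kcal/mol at B3LYP-D3(BJ)/def2-SVP; the move, -3.9 kcal/mol. Of its class 149 steps are computed alike: for them that move has a median of -4.3 kcal/mol, and eight of ten lie between -5.4 kcal/mol and -3.5 kcal/mol: this step lies inside that span. Add the class's median to a barrier at B3LYP/def2-SVP: in eight of ten or more of these steps the sum lay within 1.1 kcal/mol of the barrier at B3LYP-D3(BJ)/def2-SVP; on a next step of the class allow for as much. For this step the sum is 8.5 kcal/mol and the barrier at B3LYP-D3(BJ)/def2-SVP 8.9 kcal/mol: 0.4 kcal/mol apart, within the allowance.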